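A: What the forecaster could see were the two structures and the list of bonds that change, and what it could not see was any number from the calculation. The step in question is `C[CH:5](C)[N:4]=[C:8]=O>>C[C:5]1(C)[C:8](=O)[NH:4]1`.

B: What can be read off the drawing?

A: C5 carries two methyl groups and H5, and it is bonded to N4. In the product C5, C8 and N4 make a three-membered ring, and C8 keeps its oxygen as a carbonyl group. So C5-C8 forms, H5 moves from C5 to N4, C5-H5 breaks and N4-H5 forms, while N4-C8 drops to a single bond.

B: How did the forecaster get from that drawing to a transition state?

A: It reasoned that H5 would have to slide between two directly bonded atoms through a tight three-centre arrangement. It expected poor orbital overlap along that path. The forecaster thought that making C5-C8 across the angle at N4 would be costly as well.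

B: Did that give it a view of where the saddle point lies on the path?

A: The forecaster expected the reaction to run substantially uphill into the three-membered ring, and it concluded that the transition state should resemble the product. It guessed a late transition state.

B: What should that mean for the two bonds to hydrogen?

A: It expected C5-H5 to be stretched well beyond its normal length. It also expected N4-H5 to be fairly short, closer to its final value than to a nonbonded contact.

B: And the height?

A: The forecaster reasoned that the hydrogen shift and the new ring would both cost energy, and it expected a barrier in the range of forbidden-like suprafacial hydrogen migrations.

B: Now the calculation. What does the saddle point look like?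

A: At the transition state the reacting atoms form a ring of four atoms, and the calculation finds a single imaginary frequency of 1051i cm-1. For that mode, of the stretching of the three forming and breaking bonds in the imaginary mode, N4-H5 makes up 73%.

B: Take the bond that breaks.

A: The reactant end has C5-H5 measuring 1.10 Å at the reactant end of the path, and the optimised saddle point has C5-H5 measuring 1.21 Å at the transition state. The forecast of 1.48 Å for C5-H5 came out 0.27 Å too long.

B: The bond that forms to hydrogen?

A: On the product side stands N4-H5 measuring 1.02 Å at the product end of the path, and the saddle point has N4-H5 measuring 1.35 Å at the transition state. The forecast of 1.28 Å for N4-H5 came out 0.07 Å too short, which counts as a hit.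

B: And the ring bond between the two carbons?

A: The saddle point has C5-C8 measuring 1.55 Å, and the product side has C5-C8 measuring 1.48 Å at the product end of the path.

B: How high is that saddle point?

A: For the energies, unless something else is named, an energy here is an electronic energy at ωB97M-V/def2-TZVP on geometries from B3LYP-D3(BJ)/def2-SVP in the gas phase, and a barrier is counted from the minimum at the reactant end of the path. With the saddle point and the minima on both sides kept as optimised at B3LYP-D3(BJ)/def2-SVP, the barrier in electronic energy above the minimum at the reactant end of the path in the gas phase comes to 82.1 kcal/mol at B3LYP-D3(BJ)/def2-SVP, 80.1 kcal/mol at M06-2X/def2-TZVP and 78.2 kcal/mol at ωB97M-V/def2-TZVP. On the height, the blind forecast of 75.0 kcal/mol for the barrier in electronic energy above the minimum at the reactant end of the path at ωB97M-V/def2-TZVP//B3LYP-D3(BJ)/def2-SVP in the gas phase came out 3.2 kcal/mol too low.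

B: How far has each bond come at the saddle point?

A: A note on terms: charges are IAO charges and bond orders are Wiberg bond orders in the IAO basis, at B3LYP-D3(BJ)/def2-SVP. The saddle point shows a bond order of 0.77 for C5-C8 at the transition state, a bond order of 0.34 for N4-H5 and a bond order of 0.53 for C5-H5. Next comes a bond order of 1.41 for N4-C8. For the migrating atom the calculation assigns 0.14 e on H5 at the reactant end of the path and 0.28 e on H5 at the transition state. C5-C8 stands at 85% of its change in bond order, and N4-H5 stands at 38% of its change in bond order. C5-H5 stands at 44% of its change in bond order. C5-C8 is further along than C5-H5 at the transition state. The three forming and breaking bonds have made 56% of their change in bond order on average at the transition state.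

B: Where does that place the transition state on the path?

A: The blind forecast that the transition state would be late does not hold: the transition state is central.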